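I start with the step as drawn: `C[C:1](C)=[S+:8][O-:6].CC[C:3]#[C:7]C(=O)OC>>CC[C:3]1=[C:7](C(=O)OC)[O:6][S:8][C:1]1(C)C`. C1 carries two methyl groups and is double-bonded to S8, which bears the positive charge. O6 is bonded to S8 and bears the negative charge. In the alkyne, C3 carries an ethyl group and C7 carries the methyl ester group. Now the bonds. C1-C3 forms. O6-C7 forms. C1-S8 drops to a single bond. C3-C7 drops to a double bond. So the product holds a five-membered ring of C1, C3, C7, O6 and S8. The step drawn here, read from left to right, is a 1,3-dipolar cycloaddition of a sulfine (a thiocarbonyl oxide) to an alkyne. At the saddle point the reacting atoms form a ring of five atoms.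

Where do the structures come from? The saddle point and the minima on both sides were optimised at B3LYP-D3(BJ)/def2-SVP in gas phase. Every other level is a single point on those geometries. Two things are open. How high is the barrier at that level? And how far does the number differ from level to level?

Unless something else is named, an energy here is an electronic energy at B3LYP-D3(BJ)/def2-SVP in the gas phase, and a barrier is counted from the separated molecules. The climb to the saddle point comes out as a 13.7 kcal/mol barrier in electronic energy above the separated molecules at B3LYP-D3(BJ)/def2-SVP in the gas phase. The whole step carries a reaction energy of -58.5 kcal/mol in electronic energy between the separate, relaxed molecules of the two sides at B3LYP-D3(BJ)/def2-SVP in the gas phase.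

I take the levels in order now, and I begin by swapping only the basis set. This single point gives a 13.4 kcal/mol barrier in electronic energy above the separated molecules at B3LYP-D3(BJ)/6-31G(d)//B3LYP-D3(BJ)/def2-SVP in the gas phase. For the whole step it gives a reaction energy of -57.4 kcal/mol in electronic energy between the separate, relaxed molecules of the two sides at B3LYP-D3(BJ)/6-31G(d)//B3LYP-D3(BJ)/def2-SVP in the gas phase. Set against B3LYP-D3(BJ)/def2-SVP, B3LYP-D3(BJ)/6-31G(d)//B3LYP-D3(BJ)/def2-SVP moves the barrier, counted from the separated molecules, by 0.3 kcal/mol, which counts as about the same, both in electronic energy in the gas phase.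

I hold that basis set for the next single point. Here the step faces a 17.1 kcal/mol barrier in electronic energy above the separated molecules at M06-2X/6-31G(d)//B3LYP-D3(BJ)/def2-SVP in the gas phase. It closes with a reaction energy of -64.0 kcal/mol in electronic energy between the separate, relaxed molecules of the two sides at M06-2X/6-31G(d)//B3LYP-D3(BJ)/def2-SVP in the gas phase. Set against B3LYP-D3(BJ)/def2-SVP, M06-2X/6-31G(d)//B3LYP-D3(BJ)/def2-SVP raises the barrier, counted from the separated molecules, by 3.4 kcal/mol, both in electronic energy in the gas phase.

Now I go back to the first basis set. This single point gives a 13.5 kcal/mol barrier in electronic energy above the separated molecules at PBE0-D3(BJ)/def2-SVP//B3LYP-D3(BJ)/def2-SVP in the gas phase. The whole step then carries a reaction energy of -65.1 kcal/mol in electronic energy between the separate, relaxed molecules of the two sides at PBE0-D3(BJ)/def2-SVP//B3LYP-D3(BJ)/def2-SVP in the gas phase. Set against B3LYP-D3(BJ)/def2-SVP, PBE0-D3(BJ)/def2-SVP//B3LYP-D3(BJ)/def2-SVP moves the barrier, counted from the separated molecules, by 0.2 kcal/mol, which counts as about the same, both in electronic energy in the gas phase.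

One level remains, with a basis set of its own. The step here faces a 23.7 kcal/mol barrier in electronic energy above the separated molecules at ωB97M-V/def2-TZVP//B3LYP-D3(BJ)/def2-SVP in the gas phase. It closes with a reaction energy of -47.8 kcal/mol in electronic energy between the separate, relaxed molecules of the two sides at ωB97M-V/def2-TZVP//B3LYP-D3(BJ)/def2-SVP in the gas phase. Set against B3LYP-D3(BJ)/def2-SVP, ωB97M-V/def2-TZVP//B3LYP-D3(BJ)/def2-SVP raises the barrier, counted from the separated molecules, by 10.1 kcal/mol, both in electronic energy in the gas phase.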